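`C=[C:8](N)/[N+:6]([O-:3])=[N:4]/C>>C=[C:8](N)[N:4](C)[N:6]=[O:3]`

As drawn, the reactant is an azoxy unit: a positively charged nitrogen that bears a negatively charged oxygen and is doubly bonded to a methyl-bearing nitrogen. It hangs on the central carbon of an aminovinyl group. In the product that carbon sits on the methylated nitrogen, which now carries a nitroso group. One bond forms, N4-C8. One bond breaks, C8-N6.

Atom by atom, the IAO charge, at B3LYP-D3(BJ)/def2-SVP, in e at the reactant end of the path, then at the transition state, then at the product end: O3 -0.45, -0.41, -0.34; N6 0.40, 0.21, 0.11; C8 0.19, 0.25, 0.22; N4 -0.27, -0.20, -0.02.

N6 is the nitrogen drawn with the positive formal charge in the reactant, placed between the oxide oxygen, the vinyl carbon and the methylated nitrogen. In the calculation, the largest shift toward negative charge among the labelled atoms on the way to the transition state is N6's: 0.19 e.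

By the transition state about half of the shift in charge on the labelled atoms has taken place.

Bond by bond, the Wiberg order (IAO basis, at B3LYP-D3(BJ)/def2-SVP) at the reactant end of the path, the transition state, the product end: N4-C8 0.01, 0.40, 1.05; C8-N6 0.92, 0.50, 0.01; N6-O3 1.37, 1.49, 1.67.

The synchronicity at the transition state is 0.90: it is counted only over the bonds that form or break (N4-C8 and C8-N6), not over those that only change their order, and 1 would mean that all of them have gone through the same share of their change in bond order.

N4 is the nitrogen that holds the methyl group, and C8 is the vinyl carbon that also holds the amino group and the terminal methylene. In the mode that belongs to the single imaginary frequency of 531i cm-1 at the transition state, N4-C8 has the largest share of the stretching of the two forming and breaking bonds: 62%.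

Three of the changing bonds end at N6: the one to the vinyl carbon, the one to the oxygen and the one to the methylated nitrogen, which as drawn drops from a double to a single bond. Reactant end of the path, transition state, product end: in that order, the sum of the Wiberg orders of two of the changing bonds that end at one atom: N6 (C8-N6 and N6-O3): 2.29, 1.99, 1.68, the transition state's neither the lowest nor the highest of the three by as much as 0.10.

For the passage of the aminovinyl carbon from one nitrogen to its neighbour the calculation finds a 52.9 kcal/mol barrier in electronic energy above the minimum at the reactant end of the path at ωB97M-V/def2-TZVP//B3LYP-D3(BJ)/def2-SVP in the gas phase.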